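The forecaster could see the structures, the bonds that change, the level and the medium, and it saw no number of the calculation. The step as drawn is `F/[CH:6]=[CH:2]/[CH:1]=[CH:7]/CCC/[CH:5]=[CH:8]/F>>F[C@@H:6]1[CH:2]=[CH:1][C@@H:7]2CCC[C@@H:5]2[C@H:8]1F`. The step drawn here, read from left to right, is an intramolecular Diels-Alder reaction.

The open chain bears a fluorine on C6. C6-C2 and C1-C7 are double bonds joined through C2-C1. C7 carries a tether of three methylene groups that ends at C5, and C5-C8 is a further double bond with a fluorine on C8. Two bonds form, C6-C8 and C7-C5. C2-C1 rises to a double bond, while C6-C2, C1-C7 and C8-C5 each drop to a single bond. The product holds a six-membered ring with one double bond, fused to a five-membered ring that contains the three methylene groups. The two fluorine-bearing carbons end up bonded to each other.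

The forecaster judged neither the diene unit nor the alkene to be electronically activated. It reasoned that a single fluorine on an alkene would do little to lower its pi-star level. The barrier should then lie close to that of an unactivated hydrocarbon case. Repulsion between the two fluorines as C6 and C8 approach should raise it somewhat, while the tether should help by holding the alkene near the diene. The forecaster reasoned that a short tether would make the two new bonds unequal. C7-C5 should be the more advanced bond, since the tether would enforce it geometrically. The forecaster expected C6-C8 to lag as the distal bond between the two fluorine-bearing carbons. It expected a strongly exergonic reaction and reasoned that the transition state should not be late. The forecaster concluded that a transition state with one bond well formed and the other clearly forming would be central.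

The calculation locates a saddle point with a single imaginary frequency of 550i cm-1. At this saddle point the ring fusion is cis. The height of the climb to it needs a convention: unless the sentence names something else, read every energy as free energy (harmonic, 1 M) at ωB97M-V/def2-TZVP on geometries from B3LYP-D3(BJ)/def2-SVP in the gas phase and every barrier as measured from the minimum at the reactant end of the path. With the saddle point and the minima on both sides kept as optimised at B3LYP-D3(BJ)/def2-SVP, the barrier in free energy (harmonic, 1 M) above the minimum at the reactant end of the path in the gas phase comes to 25.8 kcal/mol at B3LYP-D3(BJ)/def2-SVP, 28.6 kcal/mol at M06-2X/6-311+G(d,p), 24.7 kcal/mol at PBE0-D3(BJ)/def2-TZVP, 30.1 kcal/mol at ωB97X-D/def2-SVP and 30.4 kcal/mol at ωB97M-V/def2-TZVP. The blind forecast of 31.0 kcal/mol for the barrier in free energy (harmonic, 1 M) above the minimum at the reactant end of the path at ωB97M-V/def2-TZVP//B3LYP-D3(BJ)/def2-SVP in the gas phase turned out 0.6 kcal/mol too high, which counts as a hit. The step as a whole carries a reaction energy of -36.9 kcal/mol between the minima at the two ends of the path, in free energy (harmonic, 1 M) at ωB97M-V/def2-TZVP//B3LYP-D3(BJ)/def2-SVP in the gas phase.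

Next come the two new bonds, starting from their final form. The product has C6-C8 measuring 1.52 Å at the product end of the path and C7-C5 measuring 1.55 Å. Between the two fluorine-bearing carbons, the optimised saddle point has C6-C8 measuring 2.18 Å at the transition state. The forecast of 2.40 Å for C6-C8 turned out 0.22 Å too long. On the tethered side, the same structure has C7-C5 measuring 2.27 Å. The forecast of 2.15 Å for C7-C5 turned out 0.12 Å too short, which counts as a hit. Set side by side, C6-C8 at the transition state, 2.18 Å, is shorter than C7-C5, 2.27 Å. By these lengths, the forecast that C7-C5 would lead and C6-C8 would lag does not hold.

Lengths alone leave open how far the electrons have moved, and bond orders speak to that question. Here charges are IAO charges and bond orders are Wiberg bond orders in the IAO basis, at B3LYP-D3(BJ)/def2-SVP. The saddle point holds C6-C8 with a bond order of 0.36 at the transition state and C7-C5 with a bond order of 0.34. Within the old chain of the diene unit, the computed structure has C2-C1 with a bond order of 1.39, C6-C2 with a bond order of 1.44 and C1-C7 with a bond order of 1.47. The alkene unit shows C8-C5 with a bond order of 1.48. C6-C8 has covered 36% of the way to its product bond order, and C7-C5 has covered 34% of the way to its product bond order. By this yardstick, C6-C8 and C7-C5 are about equally far along at the transition state. The motion along the path gives a further view: along the path the bonds change in one stage, with a synchronicity of 0.97 at the transition state. In the vibration at the saddle point, of the stretching of the two forming bonds in the imaginary mode, C6-C8 makes up 59%, and of the stretching of the two forming bonds in the imaginary mode, C7-C5 makes up 41%. Both new bonds enter one figure: on average the two forming bonds stand at 35% of their change in bond order at the transition state. The blind forecast that the transition state would be central does not hold: the transition state is early.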